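`CC(C)=[C:6]=[O:2].C[C:8](F)=[C:4]=O`

Two methyl groups sit on the carbon next to C6 in the ketene `CC(C)=[C:6]=[O:2]`, and C6 is double-bonded both to that carbon and to O2. In the second ketene, `C[C:8](F)=[C:4]=O`, C8 bears a methyl group and a fluorine and is double-bonded to C4, and C4 is double-bonded to an unlabelled oxygen.

What do the two molecules give? The product is `CC(C)=[C:6]1[O:2][C:4](=O)[C@@:8]1(C)F`, a single molecule that holds a four-membered ring.

As drawn, from left to right, this step is a [2+2] cycloaddition of two ketenes to a 4-alkylidene beta-lactone (the diketene type).

Which bonds are new, and which are gone? C8-C6 forms, and C4-O2 forms. Each new bond joins an atom of one ketene to an atom of the other. C8-C4 drops to a single bond, and C6-O2 drops to a single bond.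

What sits at each reacting atom in the product? The ring runs C6, O2, C4, C8 and back to C6. C6 carries a double bond outside the ring, to the carbon with the two methyl groups. O2 is the ring oxygen, singly bonded to C6 and C4. C4 is a carbonyl carbon. C8 has four single bonds, to C6, C4, the methyl carbon and the fluorine, and it is the one stereocentre in the drawing.

One set of geometries, optimised at B3LYP-D3(BJ)/def2-SVP, serves both levels; the energies are electronic, in the gas phase; a reaction energy is the difference between the separate, relaxed molecules of the two sides.

At B3LYP-D3(BJ)/def2-SVP this step's reaction energy is -44.6 kcal/mol; at B3LYP-D3(BJ)/def2-TZVP it is -38.5 kcal/mol: a shift of +6.1 kcal/mol.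

Among the 134 steps counted for this class, the median shift is +6.4 kcal/mol and eight of ten fall between +5.9 kcal/mol and +7.2 kcal/mol; this step is not among those counted; it lies inside that span.

For a further step in this class, add 6.4 kcal/mol to the value at B3LYP-D3(BJ)/def2-SVP, and the result estimates its reaction energy at B3LYP-D3(BJ)/def2-TZVP; the margin is 0.8 kcal/mol (how far the span above reaches from its median); the margin is on the shift between the two levels alone, not on how accurate either level is.

On this step: -44.6 kcal/mol plus 6.4 kcal/mol gives -38.2 kcal/mol, against -38.5 kcal/mol at B3LYP-D3(BJ)/def2-TZVP, 0.3 kcal/mol away, inside the margin. With the geometries unchanged, a better level, ωB97M-V/def2-TZVP, gives this step a reaction energy of -46.2 kcal/mol.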